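Made and broken in `[H]/N=[CH:9]/[C:1](C)(C)C.N[OH:6]>>C[CH:1](C)C.[H]/N=[CH:9]/[O:6]N`: C1-H6 and C9-O6 form, H6-O6 and C1-C9 break. This step is classed by the bonds that change in it: a carbon-hydrogen bond forms, a carbon-oxygen bond forms, a carbon-carbon bond breaks and a hydrogen-oxygen bond breaks; the other members are steps that start from two molecules, taken from a public data set and computed anew, that share this pattern. In the steps of one class the same bonds change and the same ones share an atom; the members have at most 10 non-hydrogen atoms.

The imine `[H]/N=[CH:9]/[C:1](C)(C)C` has one hydrogen on C9, a double bond from C9 to a nitrogen that bears its own hydrogen, and a single bond from C9 to C1. C1 is the quaternary carbon of a tert-butyl group: it bears three methyl groups, and C9 is its fourth carbon neighbour. Hydroxylamine `N[OH:6]` has O6 between H6 and an amino nitrogen. Neither molecule carries a formal charge or contains a ring. As drawn, C1 has no hydrogen and C9 has no oxygen. H6 is the one hydrogen that changes partner, passing from O6 to C1. At the saddle point C1, C9, O6 and H6 form a ring of four atoms. The products are two separate molecules: in isobutane `C[CH:1](C)C`, C1 now bears the former H6 where C9 stood, and in `[H]/N=[CH:9]/[O:6]N`, C9 now bears O6, which links it to the amino nitrogen.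

Both barriers are electronic energies in the gas phase, counted from the separated molecules, on geometries from B3LYP-D3(BJ)/def2-SVP. Between B3LYP/def2-SVP and B3LYP-D3(BJ)/def2-SVP this step's barrier moves by -4.7 kcal/mol: from 80.7 kcal/mol to 76.0 kcal/mol. Of its class 69 steps are computed alike: for them that move has a median of -4.2 kcal/mol, and eight of ten lie between -5.2 kcal/mol and -3.4 kcal/mol: this step lies inside that span. For a next step of this class computed alike, add the class's median to its barrier at B3LYP/def2-SVP and allow 1.0 kcal/mol either way for the barrier at B3LYP-D3(BJ)/def2-SVP: of the steps counted, eight of ten or more bear that out. On this step itself the barrier at B3LYP/def2-SVP lies 4.7 kcal/mol from the one at B3LYP-D3(BJ)/def2-SVP; the median added brings it to 76.5 kcal/mol, 0.5 kcal/mol away: within the allowance. The 69 steps counted include this step.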